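`C[Si](C)(C)OC[C@:2]1(F)[N:3]=[N:4]1`

A: C2 carries a fluorine atom and a methylene group, and that methylene group leads through an oxygen atom to a trimethylsilyl group. C2 also closes a three-membered ring with N3 and N4, which are drawn with a double bond between them. The reaction as drawn is `C[Si](C)(C)OC[C@:2]1(F)[N:3]=[N:4]1>>C[Si](C)(C)OC[C:2]F.[N:3]#[N:4]`.

B: Which bonds have to go?

A: C2-N3 and C2-N4 break, and N3 and N4 leave as dinitrogen, with a triple bond as drawn. C2 keeps the fluorine atom and the methylene group. The step drawn here, read from left to right, is a loss of dinitrogen from a diazirine to a carbene.

B: Where do the structures along this path come from?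

A: The saddle point and the minima on both sides were optimised at B3LYP-D3(BJ)/def2-SVP. Every other level in this comparison is a single point on those geometries.

B: Then two questions are open. What does a larger basis set on the same functional do to the barrier of this step, and what does the move to a different functional with its own basis set do?

A: The level here is B3LYP-D3(BJ)/def2-SVP in the gas phase and the kind of energy electronic energy, save where another is named; a barrier is measured from the reactant at its lowest located minimum. Set against B3LYP-D3(BJ)/def2-SVP, B3LYP-D3(BJ)/def2-TZVP//B3LYP-D3(BJ)/def2-SVP lowers the barrier, counted from the reactant at its lowest located minimum, by 4.2 kcal/mol, both in electronic energy in the gas phase.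

B: And the second single point?

A: For that one, set against B3LYP-D3(BJ)/def2-SVP, ωB97X-D/6-311+G(d,p)//B3LYP-D3(BJ)/def2-SVP raises the barrier, counted from the reactant at its lowest located minimum, by 3.3 kcal/mol, both in electronic energy in the gas phase.

B: Those are the shifts. How high is the barrier itself at each level?

A: With the saddle point and the minima on both sides kept as optimised at B3LYP-D3(BJ)/def2-SVP, the barrier in electronic energy above the reactant at its lowest located minimum in the gas phase comes to 34.2 kcal/mol at B3LYP-D3(BJ)/def2-SVP, 30.0 kcal/mol at B3LYP-D3(BJ)/def2-TZVP and 37.5 kcal/mol at ωB97X-D/6-311+G(d,p).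

B: Now the two ends of the step: how does `C[Si](C)(C)OC[C]F` with dinitrogen stand against `C[Si](C)(C)OCC1(F)N=N1`?

A: The geometry's own level gives a reaction energy of 13.0 kcal/mol at B3LYP-D3(BJ)/def2-SVP in the gas phase, in electronic energy, between the separate, relaxed molecules of the two sides. The first single point gives a reaction energy of 5.5 kcal/mol at B3LYP-D3(BJ)/def2-TZVP//B3LYP-D3(BJ)/def2-SVP in the gas phase, in electronic energy, between the separate, relaxed molecules of the two sides. The second single point gives a reaction energy of 10.1 kcal/mol at ωB97X-D/6-311+G(d,p)//B3LYP-D3(BJ)/def2-SVP in the gas phase, in electronic energy, between the separate, relaxed molecules of the two sides.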